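`[CH:6]#[N+:8][NH-:4].C[C:2](C)=[CH:3]C1OCCO1`

Start with what you can read from the drawing. On the alkene, C2 carries two methyl groups, and C3 carries one hydrogen and the dioxolane ring. On the other partner, C6 and N4 each carry one hydrogen, and N8 stands between them with a formal positive charge, while N4 bears the formal negative charge. Here is the step: `[CH:6]#[N+:8][NH-:4].C[C:2](C)=[CH:3]C1OCCO1>>C[C:2]1(C)[NH:4][N:8]=[CH:6][C@H:3]1C1OCCO1`. The step drawn here, read from left to right, is a 1,3-dipolar cycloaddition of a nitrile imine to an alkene.

What changes? Two bonds form, C6-C3 and N4-C2, while C3-C2 drops to a single bond and C6-N8 drops from a triple to a double bond. The product holds a five-membered ring of C2, N4, N8, C6 and C3.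

How high should the barrier be? The forecaster judged the dipole very reactive, with a small gap between its frontier orbitals. It reasoned that the two methyl groups on C2 would raise the barrier somewhat above that of a terminal alkene. The acetal group should matter little. And the reaction energy? The forecaster expected the step to run strongly downhill. The methyl groups should temper that slightly.

Now for the calculation. The level is ωB97M-V/def2-TZVP//B3LYP-D3(BJ)/def2-SVP in the gas phase, the energies are given in electronic energy and a barrier is counted from the separated molecules, unless something else is named. On that footing you have a 7.3 kcal/mol barrier above the separated molecules, in electronic energy at ωB97M-V/def2-TZVP//B3LYP-D3(BJ)/def2-SVP in the gas phase. The blind forecast of 12.0 kcal/mol for the barrier in electronic energy above the separated molecules at ωB97M-V/def2-TZVP//B3LYP-D3(BJ)/def2-SVP in the gas phase proved 4.7 kcal/mol too high.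

What happens as you change the kind of energy? With zero-point energy included, the climb stands at an 8.4 kcal/mol barrier above the separated molecules, in electronic energy with zero-point energy at ωB97M-V/def2-TZVP//B3LYP-D3(BJ)/def2-SVP in the gas phase. Enthalpy gives you a 7.8 kcal/mol barrier above the separated molecules, in enthalpy at ωB97M-V/def2-TZVP//B3LYP-D3(BJ)/def2-SVP in the gas phase. Free energy comes next, and there you find a 20.6 kcal/mol barrier above the separated molecules, in free energy (harmonic, 1 atm) at ωB97M-V/def2-TZVP//B3LYP-D3(BJ)/def2-SVP in the gas phase. The treatment of low modes after Grimme gives each vibration an entropy between that of a harmonic oscillator and that of a free rotor, closer to the rotor the softer the vibration, and it leaves zero-point energy and enthalpy harmonic. With that treatment you get a 20.6 kcal/mol barrier above the separated molecules, in free energy (low modes after Grimme, 1 atm) at ωB97M-V/def2-TZVP//B3LYP-D3(BJ)/def2-SVP in the gas phase. The standard state comes last: the harmonic treatment shows an 18.7 kcal/mol barrier above the separated molecules, in free energy (harmonic, 1 M) at ωB97M-V/def2-TZVP//B3LYP-D3(BJ)/def2-SVP in the gas phase, and the low-mode treatment shows an 18.8 kcal/mol barrier above the separated molecules, in free energy (low modes after Grimme, 1 M) at ωB97M-V/def2-TZVP//B3LYP-D3(BJ)/def2-SVP in the gas phase.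

From where do you count? So far every figure has started at the separated molecules. Start at the complex that the two partners form, and you find a 14.3 kcal/mol barrier above the complex of the two partners, in electronic energy at ωB97M-V/def2-TZVP//B3LYP-D3(BJ)/def2-SVP in the gas phase. Free energy from that same start comes to a 16.6 kcal/mol barrier above the complex of the two partners, in free energy (harmonic, 1 atm) at ωB97M-V/def2-TZVP//B3LYP-D3(BJ)/def2-SVP in the gas phase. The low-mode treatment gives a 15.6 kcal/mol barrier above the complex of the two partners, in free energy (low modes after Grimme, 1 atm) at ωB97M-V/def2-TZVP//B3LYP-D3(BJ)/def2-SVP in the gas phase.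

Where does the step lead? The path ends at a reaction energy that comes to -62.9 kcal/mol between the minima at the two ends of the path, in electronic energy at ωB97M-V/def2-TZVP//B3LYP-D3(BJ)/def2-SVP in the gas phase. The geometry calculation has a reaction energy that comes to -54.6 kcal/mol between the minima at the two ends of the path, in electronic energy at B3LYP-D3(BJ)/def2-SVP in the gas phase. The two sides show a reaction energy that comes to -70.6 kcal/mol between the separate, relaxed molecules of the two sides, in electronic energy at ωB97M-V/def2-TZVP//B3LYP-D3(BJ)/def2-SVP in the gas phase. The blind forecast of -50.0 kcal/mol for the reaction energy in electronic energy between the separate, relaxed molecules of the two sides at ωB97M-V/def2-TZVP//B3LYP-D3(BJ)/def2-SVP in the gas phase proved 20.6 kcal/mol too high.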